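`c1c2c([CH2:1][N:2]([CH2:6]C2)[C:4]([O:5][C:3](C)(C)C)=[O:7])cc(OCc2cc(cc(C)c2)C)c1OCc1cc(cc(c1)C)C`

On both sides of the step the same atoms stay bonded in the same order: a six-membered ring holding N2 is fused to a benzene ring, two ether arms each end in a dimethylphenyl group, and N2 carries the carbonyl carbon C4, whose O5 bears a tert-butyl group. The molecule, drawn alike at start and end, is `c1c2c([CH2:1][N:2]([CH2:6]C2)[C:4]([O:5][C:3](C)(C)C)=[O:7])cc(OCc2cc(cc(C)c2)C)c1OCc1cc(cc(c1)C)C`. The moving part is C4-N2, the link between the ring nitrogen and the carbonyl carbon. The step is a rotation around the bond from carbon to nitrogen in a carbamate. The side of O7 is held by C6 at the outset and by C1 at the finish. The neural network potential OrbMol v2 supplied energies and geometries.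

The forecaster began at this bond and reasoned that the ring nitrogen fed its lone pair into the carbonyl, giving the link a partial double character that any turn had to break. It judged the carbamate a weaker case than an amide, because O5 also donated into C4 and competed with the nitrogen, and it placed the barrier somewhat below an amide's. It gave the tert-butyl group little say at the saddle, as that group sat far out, and it let the remote aryl ether arms drop from the reckoning. At the top it pictured the nitrogen turning pyramidal with its lone pair lying in the carbamate plane, out of conjugation, and the axis stretching accordingly. It saw the two end forms as rotamers differing only in which ring methylene faced O7, with a very small steric difference between benzylic C1 and C6. Because the benzylic hydrogens on C1 carried a little more positive charge and touched O7 marginally better, it looked for an end state about equal to the start, perhaps a shade lower.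

The potential was built to copy ωB97M-V/def2-TZVPD. The energies come first, then the shape. Gas-phase electronic energy is meant, counted from the starting form. The calculation shows a saddle point 16.4 kcal/mol above the start. The path was traced from one initial conformer. The forecast of 15.5 kcal/mol for the barrier came out 0.9 kcal/mol too low. The step ends 2.4 kcal/mol above its start. The profile also gives a barrier of 14.0 kcal/mol for the way back. On end minus start the forecaster named -0.1 kcal/mol, which is 2.5 kcal/mol too low. Only one of the two paths over the top was calculated.

The torsions trace the turn. At the outset the torsion O7-C4-N2-C1 is about -150°, at the top 62°, at the finish about 15°. The dihedral angle O7-C4-N2-C6 is about -15° at the outset, -60° at the top and about 170° at the finish. At the top both groups on N2 lean toward O7, one on each face of the carbonyl plane. At the top the angle sum at N2 comes to about 330°; it is 345° at the outset and 356° at the finish. The bonds at the carbonyl carbon complete the picture. C4-O7 keeps the value 1.21 Å from start to end. At the top C4-O5 reads 1.33 Å; it is 1.34 Å at the outset and 1.35 Å at the finish. At the outset the departure from flat about C4-O5 is about 15°, at the top about 0°, at the finish about 5°. The last reading settles the forecast of the stretch. C4-N2 comes to 1.43 Å at the top, against 1.38 Å at the outset and 1.36 Å at the finish. The guess for the axis at the saddle point, 1.45 Å, was 0.02 Å too long.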